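Student: Could you take me through `COc1ccc([N+:1]([CH-:5][CH:7]=[CH2:2])=[CH2:8])cc1>>COc1ccc([N:1]2[CH:5]=[CH:7][CH2:2][CH2:8]2)cc1`: what has to change, and how high is the way across?

Tutor: Gladly, and we start with the bonds. As drawn, one bond forms, C8-C2, and none breaks. N1-C8 drops to a single bond, C7-C2 drops to a single bond, and C5-C7 rises to a double bond.

Now read the left side atom by atom, with your finger on the drawing. N1 bears a benzene ring with a methoxy group para to it, and it carries a formal positive charge. N1 is double-bonded to the methylene end C8 and single-bonded to C5. C5 carries a formal negative charge and is joined to C7, and C7 is double-bonded to the methylene end C2. The chain therefore runs C8, N1, C5, C7, C2, and its two ends are the atoms that meet. The right side, `COc1ccc(N2C=CCC2)cc1`, holds a five-membered ring with one nitrogen in it, and it carries no formal charges.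

As drawn, from left to right, this step is a 1,5-electrocyclisation of a C-vinyl azomethine ylide.

Two conventions come in now, for the walk along the path from the reactant end. The level is B3LYP-D3(BJ)/def2-SVP in the gas phase and the energies are given in electronic energy, unless something else is named; a barrier is counted from the minimum at the reactant end of the path. By bond order is meant the Wiberg bond order in the IAO basis, by charge the IAO charge. The path has a single stage.

Keep your eye on C8 and C2 from here on. Where does the transition state lie? The transition state comes at 34% of the stretch of the path in which the bonds change. At that point, look at C8-C2: 34% into the stretch of the path in which the bonds change, the electronic energy at B3LYP-D3(BJ)/def2-SVP in the gas phase stands at 9.2 kcal/mol above the minimum at the reactant end of the path; C8-C2 is 2.47 Å long (bond order 0.44).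

How high is the climb from the reactant end? The calculation gives a barrier of 9.2 kcal/mol in electronic energy above the minimum at the reactant end of the path at B3LYP-D3(BJ)/def2-SVP in the gas phase. Next to it stands a barrier of 8.4 kcal/mol in electronic energy above the minimum at the reactant end of the path at ωB97M-V/def2-TZVP//B3LYP-D3(BJ)/def2-SVP in the gas phase.

How far has the bond change come at the transition state? Judged by how far the bond change has come at the transition state, 32% (under 40% early, over 60% late), the transition state is early; the per cent of the stretch says where it lies on the way, which is another measure.

At what point of the stretch is C8-C2 half changed? C8-C2 is half changed at 48% of the stretch of the path in which the bonds change.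

Stay with C8-C2 at the next point: 74% into the stretch of the path in which the bonds change, the electronic energy at B3LYP-D3(BJ)/def2-SVP in the gas phase stands at 6.3 kcal/mol below the minimum at the reactant end of the path; C8-C2 is 2.03 Å long (bond order 0.84).

Note that the point at 74% of that stretch is not the path's end: its energy stands 34.1 kcal/mol above the minimum at the product end of the path. The whole step has a reaction energy of -40.4 kcal/mol in electronic energy between the minima at the two ends of the path at B3LYP-D3(BJ)/def2-SVP in the gas phase.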